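`CC(=O)c1ccc([N:2]([SiH3:8])[C:5](C)=[O:9])cc1`

N2 of the amide `CC(=O)c1ccc([N:2]([SiH3:8])[C:5](C)=[O:9])cc1` carries three groups: the silyl group on Si8, whose silicon bears three hydrogens, the acetyl carbon C5, and a benzene ring with a second acetyl group para to N2. The product is the silyl imidate `CC(=O)c1ccc(/[N:2]=[C:5](\C)[O:9][SiH3:8])cc1`. As drawn, from left to right, this step is a 1,3-shift of a silyl group from nitrogen to oxygen. On the reactant side C5 is a carbonyl carbon: it is doubly bonded to O9, singly bonded to N2, and it carries a methyl group. N2 has three neighbours there, namely Si8, C5 and a ring carbon, and O9 has C5 as its one neighbour. On the product side N2 has two neighbours, C5 and the ring carbon, and O9 has two, C5 and Si8. Neither side carries a formal charge. One bond is new in the product, Si8-O9, and one is gone, Si8-N2. The atoms N2, C5 and O9 form a three-atom chain, and Si8 passes from N2 at one end of it to O9 at the other. N2-C5 rises to a double bond, and C5-O9 drops to a single bond. The geometries come from B3LYP-D3(BJ)/def2-SVP and stay the same at both levels; the energies are electronic, in the gas phase; each reaction energy is taken between the reactant and the product, each at its lowest located minimum. At B3LYP-D3(BJ)/def2-SVP this step's reaction energy is 1.7 kcal/mol; at B3LYP-D3(BJ)/def2-TZVP it is 0.1 kcal/mol: the reaction energy shifts by -1.6 kcal/mol. Within the class, over 198 counted steps, the shift has a median of -1.7 kcal/mol, eight of ten from -2.3 kcal/mol to -1.5 kcal/mol; among those counted, this step lies inside that span. With a further step of this class in hand, take 1.7 kcal/mol off the value at B3LYP-D3(BJ)/def2-SVP, and the result estimates that step's reaction energy at B3LYP-D3(BJ)/def2-TZVP, usually to within 0.6 kcal/mol, that span's farthest reach from its median; the margin is on the shift between the two levels alone, not on how accurate either level is. Worked on this step, 1.7 kcal/mol less 1.7 kcal/mol makes 0.0 kcal/mol, where B3LYP-D3(BJ)/def2-TZVP gives 0.1 kcal/mol, a gap of 0.1 kcal/mol, inside the margin.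

How often such an estimate holds was counted on some computed cases of the class; for further cases it may hold less often.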